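`CO[C:4](=[CH2:2])[CH2:7][O:5][C:3]#[N:6]`

Six atoms make up the ring in which the bonds change at the transition state: C2, C4, C7, O5, C3 and N6. The step in question is `CO[C:4](=[CH2:2])[CH2:7][O:5][C:3]#[N:6]>>CO[C:4]([CH2:2][N:6]=[C:3]=[O:5])=[CH2:7]`, and its structures already say what must happen around that ring. The reactant `[CH2:2]=[C:4]([CH2:7][O:5][C:3]#[N:6])OC` carries a methoxy group on C4, and its oxygen O5 bears the cyano group. In the product `[CH2:7]=[C:4]([CH2:2][N:6]=[C:3]=[O:5])OC`, the methoxy group is still on C4, while the nitrogen N6 is now attached to C2. N6-C2 forms and O5-C7 breaks. C3-O5 rises to a double bond and C7-C4 gains double-bond character. C4-C2 drops to a single bond, and N6-C3 goes from a triple to a double bond. The two methylene carbons exchange roles: C2 starts as the doubly bonded end and ends up carrying nitrogen, whereas C7 starts out carrying oxygen and ends up as the doubly bonded end.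

How high is the saddle point on this path? From which minimum is that height counted, and how far does the number depend on the level used for the energy? This discussion stays with the electronic energies of this one saddle point. Unless something else is named, an energy here is an electronic energy at ωB97M-V/def2-TZVP on geometries from B3LYP-D3(BJ)/def2-SVP in the gas phase, and a barrier is counted from the reactant at its lowest located minimum. The calculation finds a barrier in electronic energy above the reactant at its lowest located minimum at ωB97M-V/def2-TZVP//B3LYP-D3(BJ)/def2-SVP in the gas phase that comes to 23.9 kcal/mol.

The minimum at the reactant end of the path is a starting point of its own. Counted from there, the path has a barrier in electronic energy above the minimum at the reactant end of the path at ωB97M-V/def2-TZVP//B3LYP-D3(BJ)/def2-SVP in the gas phase that comes to 23.9 kcal/mol.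

Next comes the level of theory, with the structures held as they are. The barrier in electronic energy above the reactant at its lowest located minimum in the gas phase, always with the saddle point and the minima on both sides as optimised at B3LYP-D3(BJ)/def2-SVP, comes to 19.0 kcal/mol at B3LYP-D3(BJ)/def2-SVP, 17.4 kcal/mol at B3LYP-D3(BJ)/6-31G(d), 26.0 kcal/mol at ωB97X-D/def2-SVP and 23.9 kcal/mol at ωB97M-V/def2-TZVP. Two further comparisons start from the level that supplied the geometries. On one side, set against B3LYP-D3(BJ)/def2-SVP, B3LYP-D3(BJ)/6-31G(d)//B3LYP-D3(BJ)/def2-SVP lowers the barrier, counted from the reactant at its lowest located minimum, by 1.5 kcal/mol, both in electronic energy in the gas phase. On the other, set against B3LYP-D3(BJ)/def2-SVP, ωB97X-D/def2-SVP//B3LYP-D3(BJ)/def2-SVP raises the barrier, counted from the reactant at its lowest located minimum, by 7.0 kcal/mol, both in electronic energy in the gas phase.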